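Which bonds between the labelled atoms have to be made and broken in `C1CC1[N+:8]([CH-:3][CH:7]=[CH2:1])=[CH2:5]>>C1CC1[N:8]1[CH:3]=[CH:7][CH2:1][CH2:5]1`? The step drawn here, read from left to right, is a 1,5-electrocyclisation of a C-vinyl azomethine ylide.

C5-C1 forms, and it is the one new bond, between two atoms that stand apart in the reactant. Three further bonds stay in place and change their order. C3-C7 rises to a double bond. N8-C5 drops to a single bond, and C7-C1 drops to a single bond.

The reactant is an open chain of five atoms in the order C5, N8, C3, C7, C1, and the two ends of that chain are the atoms that meet. N8 carries the formal positive charge. It has a double bond to C5, a single bond to C3 and a single bond to the cyclopropyl group. C5 is a methylene end with two hydrogens. C3 carries the formal negative charge and one hydrogen, and single bonds join it to N8 and to C7. C7 bears one hydrogen and is double-bonded to C1, the second methylene end, which has two hydrogens. The two formal charges stand on neighbouring atoms, and the molecule as a whole is neutral.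

The one substituent at these atoms is the cyclopropyl group on N8, and its three-membered ring stays intact from left to right. The hydrogens stay where they are drawn, two each on C1 and C5, one each on C3 and C7.

The product carries no formal charges. It has a new five-membered ring, closed by the bond between the two methylene carbons, with its one double bond between C3 and C7, and N8 is now a neutral ring nitrogen bearing the cyclopropyl group.

Gas phase, electronic energies, barriers from the reactant at its lowest located minimum; the geometries come from B3LYP-D3(BJ)/def2-SVP. At B3LYP-D3(BJ)/def2-SVP this step's barrier is 10.7 kcal/mol, at ωB97M-V/def2-TZVP 9.3 kcal/mol: a move by -1.4 kcal/mol. Among the 93 steps of its class computed alike the median move is -1.6 kcal/mol; between -1.9 kcal/mol and -0.6 kcal/mol lie eight of ten: this step lies inside that span. A next step of this class computed alike: its barrier at B3LYP-D3(BJ)/def2-SVP plus the class's median, give or take 1.0 kcal/mol, is what to expect at ωB97M-V/def2-TZVP: it held in eight of ten or more of these steps. On this step itself 10.7 kcal/mol with the median added gives 9.1 kcal/mol, 0.2 kcal/mol from the 9.3 kcal/mol at ωB97M-V/def2-TZVP: within that allowance; taken as it is, the barrier at B3LYP-D3(BJ)/def2-SVP misses that at ωB97M-V/def2-TZVP by 1.4 kcal/mol; this step is itself among the 93 steps counted.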